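The forecaster's opening thought on seeing `[cH:8]1[cH:2][n:5][n:7][cH:10][n:3]1.C[Si](C)(C)[C:1](C)=[CH2:4]>>C[Si](C)(C)[C@@:1]1(C)[C@H:10]2[N:7]=[N:5][C@H:2]([CH:8]=[N:3]2)[CH2:4]1` went to C10, the ring carbon set between N3 and N7. As drawn, from left to right, this step is a Diels-Alder reaction of an azine with an alkene. Partner A is `[cH:8]1[cH:2][n:5][n:7][cH:10][n:3]1`, which bears C2, N3, N5, N7, C8 and C10, and partner B is `[CH2:4]=[C:1](C)[Si](C)(C)C`, which bears C1 and C4.

Partner A is a six-membered ring of three carbons and three nitrogens. In partner B, C1 carries the trimethylsilyl group and a methyl group, and C4 is a bare methylene end. Two new carbon-carbon bonds form, C2-C4 and C10-C1. C4-C1 drops to a single bond, and N5-N7 and C8-N3 each rise to a double bond. In the product, C2 and C10 are joined by three bridges of two atoms each: N5 and N7, C8 and N3, and C4 and C1.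

The forecaster judged C10 to be the most electron-deficient carbon of partner A. It reasoned that silicon should favour positive charge on C1 (a mistake, as silicon favours it on the β carbon, C4), and that C4 would be the nucleophilic end of partner B. The forecaster reasoned that C1 would be slow to reach C10 with its two substituents on board, and that C10-C1 should stay stretched well past C2-C4. C2-C4 was expected to be considerably more advanced, since the methylene end would come in unhindered.

For the barrier, the forecaster reasoned that partner B should offer only modest electron donation, and that partner A would lack any further activation. It also expected the new quaternary centre at C1 to cost energy, and it assumed a large entropic price for bringing two molecules together. The forecaster pictured bonds partly formed and a ring partly changed, and it concluded that the transition state would be central.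

Now to the structure itself. The optimised saddle point has C2-C4 measuring 2.07 Å at the transition state, and the forecast of 2.15 Å for C2-C4 came out 0.08 Å too long, which counts as a hit. The other new contact comes in with C10-C1 measuring 2.19 Å. The forecast of 2.45 Å for C10-C1 came out 0.26 Å too long. Side by side, C2-C4 at the transition state, 2.07 Å, is shorter than C10-C1, 2.19 Å. The finished bonds come to C2-C4 measuring 1.56 Å at the product end of the path and C10-C1 measuring 1.58 Å.

A chemist reading this structure also wants to see the electrons move. The bond orders are of Wiberg's kind, in the IAO basis and the charges are IAO charges, at B3LYP-D3(BJ)/def2-SVP. The two new links stand at a bond order of 0.45 for C2-C4 at the transition state and a bond order of 0.37 for C10-C1. The bond order of C10-C1 at the transition state, 0.37, is smaller than that of C2-C4, 0.45. Around the nitrogen pair of partner A, the saddle point carries a bond order of 1.63 for N5-N7 at the transition state, a bond order of 1.21 for C2-N5 and a bond order of 1.22 for N7-C10. The other side of that ring has a bond order of 1.19 for C8-C2, a bond order of 1.25 for C10-N3 and a bond order of 1.63 for C8-N3. Partner B contributes a bond order of 1.43 for C4-C1. C2-C4 has covered 48% of the way to its product bond order, and C10-C1 has covered 40% of the way to its product bond order. On average the two forming bonds stand at 44% of their change in bond order. The blind forecast that the transition state would be central holds: the transition state is central. The path runs in one stage. Between the two molecules, partner A has taken up 0.12 e of charge at the transition state, and partner B has given up 0.12 e of charge at the transition state.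

That leaves the price of the step. Energies are given in free energy (harmonic, 1 atm) at ωB97M-V/def2-TZVP//B3LYP-D3(BJ)/def2-SVP in the gas phase, unless something else is named, and a barrier is counted from the separated molecules. The bill opens with 24.8 kcal/mol of electronic energy to distort partner A into its transition-state shape at B3LYP-D3(BJ)/def2-SVP in the gas phase. Next comes 13.6 kcal/mol of electronic energy to distort partner B into its transition-state shape at B3LYP-D3(BJ)/def2-SVP in the gas phase. The electronic distortion energy of partner A at B3LYP-D3(BJ)/def2-SVP in the gas phase, 24.8 kcal/mol, is larger than that of partner B, 13.6 kcal/mol. Set against this bill stands an electronic interaction energy of -25.5 kcal/mol between the two distorted partners at the transition state at B3LYP-D3(BJ)/def2-SVP in the gas phase. Comparing the two ends of the step, the calculation has a reaction energy in free energy (harmonic, 1 atm) between the separate, relaxed molecules of the two sides at ωB97M-V/def2-TZVP//B3LYP-D3(BJ)/def2-SVP in the gas phase that comes to 1.4 kcal/mol. For the climb itself, the computed path offers a barrier in electronic energy above the separated molecules at B3LYP-D3(BJ)/def2-SVP in the gas phase that comes to 13.0 kcal/mol. The figure to plan around is a barrier in free energy (harmonic, 1 atm) above the separated molecules at ωB97M-V/def2-TZVP//B3LYP-D3(BJ)/def2-SVP in the gas phase that comes to 34.0 kcal/mol. The blind forecast of 34.0 kcal/mol for the barrier in free energy (harmonic, 1 atm) above the separated molecules at ωB97M-V/def2-TZVP//B3LYP-D3(BJ)/def2-SVP in the gas phase came out exactly right, which counts as a hit.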